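The azide `N#Cc1ccc([N:8]=[N+:1]=[N-:5])cc1` carries a para-cyanophenyl ring on N8, and its chain runs from N8 through N1 to the bare terminal nitrogen N5. The alkyne `CO[C:9]#[C:3]C` has a methoxy group on C9 and a methyl group on C3, the two ends of its triple bond. Both routes start from these two molecules and both make two new nitrogen-carbon bonds, closing a five-membered ring of three nitrogens and two carbons. They differ in which nitrogen meets which carbon. In the methoxy-bearing carbon at terminal nitrogen path, drawn as `N#Cc1ccc([N:8]=[N+:1]=[N-:5])cc1.CO[C:9]#[C:3]C>>CO[c:9]1[n:5][n:1][n:8](-c2ccc(C#N)cc2)[c:3]1C`, N8-C3 forms and N5-C9 forms. Its product is `CO[c:9]1[n:5][n:1][n:8](-c2ccc(C#N)cc2)[c:3]1C`, with the methoxy group on the ring carbon bonded to N5. In the methoxy-bearing carbon at substituted nitrogen path, N8-C9 forms and N5-C3 forms. Its product is `CO[c:9]1[c:3](C)[n:5][n:1][n:8]1-c1ccc(C#N)cc1`, with the methoxy group on the ring carbon bonded to the aryl-bearing N8. N1 stands between N5 and N8 in both products.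

The forecaster reasoned that the oxygen lone pair would push electron density into the triple bond and pile it up on C3. C3 would then be the nucleophilic end, and C9 would be the electron-poor end stabilised by the oxygen. The forecaster argued that the cyano-bearing ring would make the azide the acceptor partner. N5 was thought to be the most electrophilic position of the azide, which it is, but for the mistaken reason that negative charge built up there could not spread onto the ring, when in fact it can, through N1 and N8. N8 should behave more like a donor site. The forecaster expected that the pairing of C3 with N5 and C9 with N8 would be the favoured one. The other pairing, C3 with N8 and C9 with N5, should be mismatched, and it should also place the methyl group next to the aryl ring. The forecaster judged that the mismatched route would have the higher barrier, and it reasoned that a clear gap would separate the two.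

Unless something else is named, an energy here is an electronic energy at ωB97M-V/def2-TZVP on geometries from B3LYP-D3(BJ)/def2-SVP in the gas phase and a barrier is counted from the separated molecules. The blind forecast that the methoxy-bearing carbon at substituted nitrogen path would have the lower barrier holds: the barrier in electronic energy above the separated molecules at ωB97M-V/def2-TZVP//B3LYP-D3(BJ)/def2-SVP in the gas phase on the methoxy-bearing carbon at terminal nitrogen path, 22.4 kcal/mol, is higher than that on the methoxy-bearing carbon at substituted nitrogen path, 18.5 kcal/mol. On the size of the gap, the blind forecast of 5.0 kcal/mol for the gap by which the methoxy-bearing carbon at substituted nitrogen path would lie below the other, both barriers taken in electronic energy above the separated molecules at ωB97M-V/def2-TZVP//B3LYP-D3(BJ)/def2-SVP in the gas phase, came out 1.1 kcal/mol too large, which counts as a hit.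

The bond orders are of Wiberg's kind, in the IAO basis, at B3LYP-D3(BJ)/def2-SVP. Along the route that joins N8 to C3, N8-C3 has covered 18% of the way to its product bond order at the transition state of the methoxy-bearing carbon at terminal nitrogen path, and N5-C9 has covered 23% of the way to its product bond order. On average the two forming bonds stand at 21% of their change in bond order. At the transition state of the methoxy-bearing carbon at substituted nitrogen path the reacting atoms form a ring of five atoms. There, N8-C9 has covered 20% of the way to its product bond order at the transition state of the methoxy-bearing carbon at substituted nitrogen path, and N5-C3 has covered 21% of the way to its product bond order. At the transition state of the methoxy-bearing carbon at substituted nitrogen path, N5-C3 and N8-C9 are about equally far along. On average the two forming bonds stand at 20% of their change in bond order at the transition state of the methoxy-bearing carbon at substituted nitrogen path. As for the place of these saddle points on their paths, the transition state is early in both paths.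

Setting the two barriers side by side, the barrier in electronic energy above the separated molecules at ωB97M-V/def2-TZVP//B3LYP-D3(BJ)/def2-SVP in the gas phase of the methoxy-bearing carbon at substituted nitrogen path lies 3.9 kcal/mol below that of the methoxy-bearing carbon at terminal nitrogen path. The methoxy-bearing carbon at substituted nitrogen path is favoured over the methoxy-bearing carbon at terminal nitrogen path, of the paths computed.

What distinguishes the two saddle points? One question is the extent of bond change: the mean share of their change in bond order that the two forming bonds have made at the transition state of the methoxy-bearing carbon at terminal nitrogen path, 21%, and that at the transition state of the methoxy-bearing carbon at substituted nitrogen path, 20%, are about the same. The balance between the two forming bonds is a separate question: the synchronicity at the transition state of the methoxy-bearing carbon at terminal nitrogen path, 0.88, is smaller than that at the transition state of the methoxy-bearing carbon at substituted nitrogen path, 0.97. With the two products in view, the reaction energy in electronic energy between the separate, relaxed molecules of the two sides at ωB97M-V/def2-TZVP//B3LYP-D3(BJ)/def2-SVP in the gas phase on the methoxy-bearing carbon at substituted nitrogen path, -75.5 kcal/mol, is higher than that on the methoxy-bearing carbon at terminal nitrogen path, -79.0 kcal/mol. A second pair of barriers comes from the method that supplied the geometries: the barrier in electronic energy above the separated molecules at B3LYP-D3(BJ)/def2-SVP in the gas phase on the methoxy-bearing carbon at substituted nitrogen path, 12.6 kcal/mol, is lower than that on the methoxy-bearing carbon at terminal nitrogen path, 15.5 kcal/mol.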